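A: Two bonds have to break in `C1CC([C@@H:11]2[C@H:7]3[CH:8]=[CH:5][C@H:2]([CH:3]=[CH:9]3)[CH2:4]2)C1>>[cH:5]1[cH:8][cH:7][cH:9][cH:3][cH:2]1.C1CC([CH:11]=[CH2:4])C1`: C7-C11 and C2-C4. Nothing forms as drawn. C7 carries C8, C9 and C11, C2 carries C5, C3 and C4, and the cyclobutane ring stands on C11. C4-C11 rises to a double bond, and that two-carbon bridge leaves as the alkene. The ring through C7, C8, C5, C2, C3 and C9 remains behind as the arene.

B: How high is the saddle point on the way there? And is that height one number, or several, once we change the kind of energy or the level?

A: As drawn, from left to right, this step is a retro-Diels-Alder loss of an alkene from a bicyclooctadiene to an arene.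

B: Then fix the convention before you quote a height.

A: What follows is electronic energy at ωB97M-V/def2-TZVP on geometries from B3LYP-D3(BJ)/def2-SVP in the gas phase wherever nothing else is named, with each barrier counted from the reactant at its lowest located minimum. On that convention the step faces a 34.7 kcal/mol barrier in electronic energy above the reactant at its lowest located minimum at ωB97M-V/def2-TZVP//B3LYP-D3(BJ)/def2-SVP in the gas phase.

B: Take the kinds of energy one at a time. What comes with the zero-point term?

A: The calculation arrives at a 32.2 kcal/mol barrier in electronic energy with zero-point energy above the reactant at its lowest located minimum at ωB97M-V/def2-TZVP//B3LYP-D3(BJ)/def2-SVP in the gas phase.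

B: Enthalpy?

A: That column holds a 32.5 kcal/mol barrier in enthalpy above the reactant at its lowest located minimum at ωB97M-V/def2-TZVP//B3LYP-D3(BJ)/def2-SVP in the gas phase.

B: And free energy?

A: Here the step has a 31.9 kcal/mol barrier in free energy (harmonic, 1 atm) above the reactant at its lowest located minimum at ωB97M-V/def2-TZVP//B3LYP-D3(BJ)/def2-SVP in the gas phase.

B: What happens with the other treatment of the low modes?

A: That treatment yields a 31.9 kcal/mol barrier in free energy (low modes after Grimme, 1 atm) above the reactant at its lowest located minimum at ωB97M-V/def2-TZVP//B3LYP-D3(BJ)/def2-SVP in the gas phase.

B: Remind me what the standard state is.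

A: The standard state of a free energy for a dissolved species is the reference concentration at which each species is taken to be present when the free energy is quoted. The harmonic treatment on that basis yields a 31.9 kcal/mol barrier in free energy (harmonic, 1 M) above the reactant at its lowest located minimum at ωB97M-V/def2-TZVP//B3LYP-D3(BJ)/def2-SVP in the gas phase. The treatment of the low modes on that basis yields a 31.9 kcal/mol barrier in free energy (low modes after Grimme, 1 M) above the reactant at its lowest located minimum at ωB97M-V/def2-TZVP//B3LYP-D3(BJ)/def2-SVP in the gas phase.

B: Now keep the geometries and change the level. What does each one give?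

A: With the saddle point and the minima on both sides kept as optimised at B3LYP-D3(BJ)/def2-SVP, the barrier in electronic energy above the reactant at its lowest located minimum in the gas phase comes to 27.7 kcal/mol at B3LYP-D3(BJ)/def2-SVP, 25.3 kcal/mol at B3LYP-D3(BJ)/def2-TZVP, 34.9 kcal/mol at ωB97X-D/6-311+G(d,p), 36.7 kcal/mol at ωB97X-D/def2-SVP and 34.7 kcal/mol at ωB97M-V/def2-TZVP.

B: Counted against the level of the geometry itself?

A: Set against B3LYP-D3(BJ)/def2-SVP, B3LYP-D3(BJ)/def2-TZVP//B3LYP-D3(BJ)/def2-SVP lowers the barrier, counted from the reactant at its lowest located minimum, by 2.4 kcal/mol, both in electronic energy in the gas phase. Turning to the range-separated functional, set against B3LYP-D3(BJ)/def2-SVP, ωB97X-D/6-311+G(d,p)//B3LYP-D3(BJ)/def2-SVP raises the barrier, counted from the reactant at its lowest located minimum, by 7.2 kcal/mol, both in electronic energy in the gas phase. With the smaller basis, set against B3LYP-D3(BJ)/def2-SVP, ωB97X-D/def2-SVP//B3LYP-D3(BJ)/def2-SVP raises the barrier, counted from the reactant at its lowest located minimum, by 9.0 kcal/mol, both in electronic energy in the gas phase.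

B: Does a continuum around the molecule move anything?

A: For acetonitrile, going from the gas phase to a conductor-like polarizable continuum model of acetonitrile at B3LYP-D3(BJ)/def2-SVP, in electronic energy, moves the barrier, counted from the reactant at its lowest located minimum, by 0.4 kcal/mol, which counts as about the same. The second model gives this: going from the gas phase to the SMD (solvation model based on density) continuum model of acetonitrile at B3LYP-D3(BJ)/def2-SVP, in electronic energy, moves the barrier, counted from the reactant at its lowest located minimum, by 0.2 kcal/mol, which counts as about the same.

B: And toluene?

A: With the polarizable continuum, going from the gas phase to a conductor-like polarizable continuum model of toluene at B3LYP-D3(BJ)/def2-SVP, in electronic energy, moves the barrier, counted from the reactant at its lowest located minimum, by 0.2 kcal/mol, which counts as about the same. With the density-based model, going from the gas phase to the SMD (solvation model based on density) continuum model of toluene at B3LYP-D3(BJ)/def2-SVP, in electronic energy, moves the barrier, counted from the reactant at its lowest located minimum, by 0.2 kcal/mol, which counts as about the same.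

B: Where does the step lead?

A: The step has a reaction energy of -9.3 kcal/mol in electronic energy between the minima at the two ends of the path at B3LYP-D3(BJ)/def2-SVP in the gas phase. It shows a reaction energy of -3.6 kcal/mol in electronic energy between the minima at the two ends of the path at ωB97M-V/def2-TZVP//B3LYP-D3(BJ)/def2-SVP in the gas phase.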